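What the forecaster could see was the drawing and the list of bonds that change; what it could not see was anything computed, whether an energy, a distance or a bond order. The drawing is this one: `O=C(c1ccc([C:3]#[N+:8][S-:6])cc1)C(F)(F)F.C[CH:4]=[CH2:9]>>C[C@@H:4]1[S:6][N:8]=[C:3](c2ccc(C(=O)C(F)(F)F)cc2)[CH2:9]1`. As drawn, from left to right, this step is a 1,3-dipolar cycloaddition of a nitrile sulfide to an alkene. Partner A is `O=C(c1ccc([C:3]#[N+:8][S-:6])cc1)C(F)(F)F`, which bears C3, S6 and N8, and partner B is `[CH2:9]=[CH:4]C`, which bears C4 and C9. On partner A the chain runs C3, N8, S6, with the aryl ring on C3 and a trifluoroacetyl group para to it on that ring. N8 carries the formal positive charge and S6 the formal negative one. On partner B, C4 carries the methyl group and C9 is the methylene end. Two bonds form, C3-C9 and S6-C4. As drawn, C3-N8 is triple on the left and double on the right, and C9-C4 drops to a single bond. The drawn product holds a five-membered ring with sulfur and nitrogen side by side.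

The forecaster judged the nitrile sulfide to be a reactive, weakly bound dipole. It reasoned that addition to a simple alkene should release a great deal of energy. The forecaster concluded that the transition state should come before much bond formation and should look early. It also thought the trifluoroacetyl group would ease the contact with partner B through the ring. The forecaster expected all this to keep the barrier down. The forecaster reasoned that C3 would be the electrophilic end of the dipole and that C9 would be the nucleophilic, open end of the alkene. The forecaster expected that contact to develop furthest. It reasoned that S6 would be slow to close on C4 and that sulfur would make a long contact anyway. That contact should stand the longer of the two at the transition state.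

With the drawing and the reasoning laid out, the next question is how high the climb is. Before any energy, the ground rules: the level is B3LYP-D3(BJ)/def2-TZVP//B3LYP-D3(BJ)/def2-SVP in the gas phase and the energies are given in electronic energy, unless something else is named; a barrier is counted from the separated molecules. In the calculation, the barrier in electronic energy above the separated molecules in the gas phase, always with the saddle point and the minima on both sides as optimised at B3LYP-D3(BJ)/def2-SVP, comes to 4.2 kcal/mol at B3LYP-D3(BJ)/def2-SVP, 4.1 kcal/mol at B3LYP-D3(BJ)/6-31G(d), 8.8 kcal/mol at M06-2X/6-311+G(d,p), 10.1 kcal/mol at ωB97X-D/def2-TZVP and 6.5 kcal/mol at B3LYP-D3(BJ)/def2-TZVP. The blind forecast of 15.0 kcal/mol for the barrier in electronic energy above the separated molecules at B3LYP-D3(BJ)/def2-TZVP//B3LYP-D3(BJ)/def2-SVP in the gas phase was 8.5 kcal/mol too high.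

Once past the saddle point the step ends in the ring product, and for the whole step the calculation has a reaction energy of -43.4 kcal/mol in electronic energy between the separate, relaxed molecules of the two sides at B3LYP-D3(BJ)/def2-TZVP//B3LYP-D3(BJ)/def2-SVP in the gas phase. How the climb divides between bending the partners and their attraction comes next. The electronic distortion energy of partner B at B3LYP-D3(BJ)/def2-SVP in the gas phase, 4.4 kcal/mol, is smaller than that of partner A, 14.0 kcal/mol. Against that stands an electronic interaction energy of -14.1 kcal/mol between the two distorted partners at the transition state at B3LYP-D3(BJ)/def2-SVP in the gas phase. Now the medium. Going from the gas phase to the SMD (solvation model based on density) continuum model of acetonitrile at B3LYP-D3(BJ)/def2-SVP, in electronic energy, raises the barrier, counted from the separated molecules, by 2.2 kcal/mol. For the other solvent, going from the gas phase to the SMD (solvation model based on density) continuum model of toluene at B3LYP-D3(BJ)/def2-SVP, in electronic energy, raises the barrier, counted from the separated molecules, by 1.7 kcal/mol.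

Then the contacts at the saddle point, one at a time, starting with the carbon-carbon one. The optimised structure has a C3-C9 distance of 2.26 Å at the transition state. The forecast of 2.25 Å for C3-C9 was 0.01 Å too short, which counts as a hit. For the sulfur contact it has an S6-C4 distance of 2.83 Å. The forecast of 2.60 Å for S6-C4 was 0.23 Å too short. The closed ring has a C3-C9 distance of 1.52 Å at the product end of the path and an S6-C4 distance of 1.87 Å.

The question left is how far along the path the saddle point stands, and bond orders speak to that. By bond order is meant the Wiberg bond order in the IAO basis, by charge the IAO charge, at B3LYP-D3(BJ)/def2-SVP. The new bonds show a C3-C9 bond order of 0.28 at the transition state and an S6-C4 bond order of 0.22. The drawn multiple bonds show a C3-N8 bond order of 2.10 and a C9-C4 bond order of 1.67. C3-C9 has covered 28% of the way to its product bond order, and S6-C4 has covered 23% of the way to its product bond order. On average the two forming bonds stand at 25% of their change in bond order. Set side by side, the new bonds give a synchronicity of 0.90 at the transition state. Along the path the bonds change in one stage. The blind forecast that the transition state would be early holds: this is an early transition state. With the geometries unchanged, a better level, ωB97M-V/def2-TZVP, gives this step a reaction energy of -54.8 kcal/mol. ωB97M-V/def2-TZVP also gives this step a barrier of 8.7 kcal/mol, though there it is not clearly the better level.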